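Start with what sits on and next to the reacting atoms: a boron carrying two methoxy groups, attached to a methylene carbon, and beside that carbon a ketone carrying a fluorinated benzene ring. As drawn, the reaction is `CO[B:8](OC)[CH2:6][C:2](c1ccccc1F)=[O:1]>>CO[B:8](OC)[O:1][C:2](c1ccccc1F)=[CH2:6]`. The step drawn here, read from left to right, is a 1,3-shift of boron from carbon to oxygen in an alpha-boryl ketone.

Now put labels on the reactant, `CO[B:8]([CH2:6][C:2](=[O:1])c1ccccc1F)OC`. B8 has three neighbours: the two methoxy oxygens and the methylene carbon C6. C6 bears two hydrogens and links B8 to the carbonyl carbon C2. C2 is double-bonded to O1 and also carries the benzene ring, whose fluorine stands on the ring carbon next to the point of attachment. B8 and O1 have no bond to each other in the reactant; the path from one to the other runs through C6 and C2.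

Four bonds take part, all among these four atoms. The B8-O1 bond forms and the B8-C6 bond breaks. C6-C2 rises to a double bond, and C2-O1 drops to a single bond. The methoxy groups, the fluorinated ring and the two hydrogens on C6 stand the same on both sides of the arrow. There is one molecule on each side, neither carries a formal charge, and no other reagent is drawn.

The product, `[CH2:6]=[C:2]([O:1][B:8](OC)OC)c1ccccc1F`, has a boron bearing three oxygens and no carbon, and C6 is now a terminal methylene end.

The geometries come from B3LYP-D3(BJ)/def2-SVP; the barriers, electronic energies in the gas phase, count from the reactant at its lowest located minimum. Between B3LYP-D3(BJ)/def2-SVP and B3LYP-D3(BJ)/def2-TZVP this step's barrier moves by +0.7 kcal/mol: from 26.3 kcal/mol to 27.0 kcal/mol. For that change the class's median is +1.4 kcal/mol over 50 steps computed alike; eight of ten lie between +0.7 kcal/mol and +1.7 kcal/mol; this step lies at the lower edge of that span. What to allow for on a next step of this class computed alike: 0.7 kcal/mol around the barrier at B3LYP-D3(BJ)/def2-SVP with the class's median added, as in eight of ten or more of these steps. For this step too the sum came within the allowance: 27.7 kcal/mol, 0.7 kcal/mol from its barrier at B3LYP-D3(BJ)/def2-TZVP; taken as it is, the barrier at B3LYP-D3(BJ)/def2-SVP misses that at B3LYP-D3(BJ)/def2-TZVP by 0.7 kcal/mol; this step is itself among the 50 steps counted.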